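What has to be known at the outset is where the frontier orbitals lie in the two molecules of `CS(=O)(=O)[N:6]=[N+:9]=[N-:3].FC(F)(F)[C:8]#[CH:2]>>CS(=O)(=O)[n:6]1[n:9][n:3][c:8](C(F)(F)F)[cH:2]1`. Partner A is `CS(=O)(=O)[N:6]=[N+:9]=[N-:3]`, which bears N3, N6 and N9, and partner B is `[CH:2]#[C:8]C(F)(F)F`, which bears C2 and C8. The step drawn here, read from left to right, is a 1,3-dipolar cycloaddition of an azide to an alkyne. For partner A the calculation places the HOMO of partner A at -8.2 eV at B3LYP-D3(BJ)/def2-SVP and the LUMO of partner A at -2.1 eV at B3LYP-D3(BJ)/def2-SVP. Partner B has the HOMO of partner B at -8.9 eV at B3LYP-D3(BJ)/def2-SVP and the LUMO of partner B at -0.3 eV at B3LYP-D3(BJ)/def2-SVP. Which pairing of a filled orbital with an empty one lies closer? The gap from the HOMO of partner A to the LUMO of partner B at B3LYP-D3(BJ)/def2-SVP, 7.9 eV, is larger than the gap from the HOMO of partner B to the LUMO of partner A at B3LYP-D3(BJ)/def2-SVP, 6.8 eV.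

Now the drawing itself. N6 bears the sulfonyl group and is joined to the central nitrogen N9, which carries a positive formal charge, while N3 at the far end carries a negative one. In partner B a triple bond joins C2 and C8; C2 bears the hydrogen and C8 the trifluoromethyl group. Two bonds form, N6-C2 and N3-C8. The drawn product holds a ring of five atoms. Does one new bond run on alone, with an intermediate on the way, or do the two grow as a pair? And how long are they at the saddle point?

For what comes next, the bond orders are of Wiberg's kind, in the IAO basis and the charges are IAO charges, at B3LYP-D3(BJ)/def2-SVP. In the calculation, the path runs in one stage, and along the path N6-C2 and N3-C8 change together. The optimised saddle point has N6-C2 at 2.15 Å and N3-C8 at 2.20 Å at the transition state. How much bonding stands at those distances? The structure carries a bond order of 0.30 for N6-C2 and a bond order of 0.29 for N3-C8. What remains of the bonds inside the partners? There the structure has a bond order of 2.20 for N9-N3 and a bond order of 2.53 for C2-C8. Where on the path does this place it? The two forming bonds have made 23% of their change in bond order on average, and the saddle point is early.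

Has charge passed from one molecule to the other by this point? The structure shows a net charge of 0.01 e on partner A at the transition state and a net charge of -0.01 e on partner B at the transition state.

What does it cost to reach this shape? For the energies, the setting, unless another is named: electronic energy, ωB97M-V/def2-TZVP//B3LYP-D3(BJ)/def2-SVP, the gas phase, with a barrier measured from the complex of the two partners. Partner A demands 20.5 kcal/mol of electronic energy to distort partner A into its transition-state shape at B3LYP-D3(BJ)/def2-SVP in the gas phase. Partner B requires 7.5 kcal/mol of electronic energy to distort partner B into its transition-state shape at B3LYP-D3(BJ)/def2-SVP in the gas phase. What do the bent partners get back from each other? Between them stands an electronic interaction energy of -15.6 kcal/mol between the two distorted partners at the transition state at B3LYP-D3(BJ)/def2-SVP in the gas phase. The 20.5 kcal/mol of electronic energy to distort partner A, the 7.5 kcal/mol of electronic energy to distort partner B and the electronic interaction energy of -15.6 kcal/mol between them add up to the barrier of 12.4 kcal/mol in electronic energy above the separated molecules at B3LYP-D3(BJ)/def2-SVP in the gas phase.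

How high is the step when counted from the complex? The path has a 23.0 kcal/mol barrier above the complex of the two partners, in electronic energy at ωB97M-V/def2-TZVP//B3LYP-D3(BJ)/def2-SVP in the gas phase. And where does the step end? The path closes with a reaction energy that comes to -65.1 kcal/mol between the minima at the two ends of the path, in electronic energy at ωB97M-V/def2-TZVP//B3LYP-D3(BJ)/def2-SVP in the gas phase.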